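The ring of atoms in which the bonds change, four of them at the saddle point, belongs to this reaction: `N#[C:2][NH:7]C/[CH:6]=[N:3]/O>>N#[C:2][N:3](O)[CH:6]1C[NH:7]1`. Its members are N7, C2, N3 and C6. A synthetic chemist can read the change straight off the drawing. On the left, C2 is the carbon of the cyano group and is bonded to N7, which also carries a hydrogen and a methylene link to C6. C6 is double-bonded to N3, and N3 carries the hydroxyl group. On the right, the cyano group is bonded to N3, and N7 is bonded to C6, so a three-membered ring has closed from N7, C6 and the methylene carbon. The hydroxyl group stays on N3, and the hydrogen stays on N7. So N7-C6 forms, N3-C2 forms, N7-C2 breaks, and C6-N3 drops to a single bond.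

How high is the saddle point above the reactant end of the path, what separates the two ends, and how far do those numbers differ from level to level? The saddle point and the minima on both sides were optimised at B3LYP-D3(BJ)/def2-SVP, and each further level is a single point on those geometries. For the energies, the level is B3LYP-D3(BJ)/def2-SVP in the gas phase and the energies are given in electronic energy, unless something else is named; a barrier is counted from the minimum at the reactant end of the path. The optimised path has an 84.6 kcal/mol barrier in electronic energy above the minimum at the reactant end of the path at B3LYP-D3(BJ)/def2-SVP in the gas phase. Its two ends are separated by a reaction energy in electronic energy between the minima at the two ends of the path at B3LYP-D3(BJ)/def2-SVP in the gas phase that comes to 29.0 kcal/mol.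

What does B3LYP/def2-SVP give for the same structures? On these structures, the step comes out with an 85.6 kcal/mol barrier in electronic energy above the minimum at the reactant end of the path at B3LYP/def2-SVP//B3LYP-D3(BJ)/def2-SVP in the gas phase. Its two ends are separated by a reaction energy in electronic energy between the minima at the two ends of the path at B3LYP/def2-SVP//B3LYP-D3(BJ)/def2-SVP in the gas phase that comes to 29.4 kcal/mol. At B3LYP-D3(BJ)/def2-SVP, in electronic energy, the D3(BJ) dispersion term moves the barrier, counted from the minimum at the reactant end of the path, by 1.0 kcal/mol, which counts as about the same.

What does M06-2X/def2-TZVP give for these structures? The calculation assigns the step an 82.9 kcal/mol barrier in electronic energy above the minimum at the reactant end of the path at M06-2X/def2-TZVP//B3LYP-D3(BJ)/def2-SVP in the gas phase. For the two ends, there is a reaction energy in electronic energy between the minima at the two ends of the path at M06-2X/def2-TZVP//B3LYP-D3(BJ)/def2-SVP in the gas phase that comes to 24.2 kcal/mol. Set against B3LYP-D3(BJ)/def2-SVP, M06-2X/def2-TZVP//B3LYP-D3(BJ)/def2-SVP lowers the barrier, counted from the minimum at the reactant end of the path, by 1.8 kcal/mol, both in electronic energy in the gas phase.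

And what does ωB97M-V/def2-TZVP give for them? The saddle point now stands at an 82.3 kcal/mol barrier in electronic energy above the minimum at the reactant end of the path at ωB97M-V/def2-TZVP//B3LYP-D3(BJ)/def2-SVP in the gas phase. The two ends are separated by a reaction energy in electronic energy between the minima at the two ends of the path at ωB97M-V/def2-TZVP//B3LYP-D3(BJ)/def2-SVP in the gas phase that comes to 26.2 kcal/mol. Set against B3LYP-D3(BJ)/def2-SVP, ωB97M-V/def2-TZVP//B3LYP-D3(BJ)/def2-SVP lowers the barrier, counted from the minimum at the reactant end of the path, by 2.3 kcal/mol, both in electronic energy in the gas phase.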